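The 4-pyridyl member: `c1cc([C:4]([CH:5]=[C:9]=[O:6])=[O:7])ccn1.[CH:1]#[CH:2]>>c1cc(-[c:4]2[cH:5][c:9](=[O:6])[cH:2][cH:1][o:7]2)ccn1`. The acetoxymethyl member: `CC(=O)OC[C:4](=[O:7])[CH:5]=[C:9]=[O:6].[CH:1]#[CH:2]>>CC(=O)OC[c:4]1[o:7][cH:1][cH:2][c:9](=[O:6])[cH:5]1`.

The two reactions shown share their class: either one, taken from left to right as drawn, is a [4+2] cycloaddition of an alpha-oxoketene with an alkyne to a 4H-pyran-4-one.

Same in both: the reacting atoms and their labels. The left-hand side holds two molecules: an alkyne with the triple bond C1-C2, and an alpha-oxoketene in which the carbonyl carbon C4 bears O7 and is joined to C5, while C5 is double-bonded to C9, which carries O6. The right-hand side is one molecule, a six-membered ring with one ring oxygen and one ring carbonyl. Around the ring, the atoms run O7, C1, C2, C9, C5, C4. Two bonds are new: O7-C1 and C9-C2. No pair of bonded atoms comes apart. C1-C2 drops to a double bond, O7-C4 and C5-C9 each drop to a single bond, and C4-C5 rises to a double bond.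

The changed group sits on C4 on both sides, so it is attached directly to an atom whose bonds change. On the right-hand side, that atom is the ring carbon between O7 and C5. In the 4-pyridyl member, C4 carries a pyridine ring through the carbon opposite its nitrogen. In the acetoxymethyl member, C4 carries a methylene carbon, and the acetate oxygen on that carbon lies further off.

A difference of 1.0 kcal/mol or less is too close to call; above that, the lower reaction energy is the more negative or less positive one; reactants and products keep the structures optimised at B3LYP-D3(BJ)/def2-SVP, at whichever level their energy is computed; neither the kind of energy nor the medium changes: each number is an electronic reaction energy in the gas phase; for both members the reaction energy is taken between the separate, relaxed molecules of the two sides, right-hand side less left-hand side.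

At M06-2X/def2-TZVP the 4-pyridyl member shows a reaction energy of -58.4 kcal/mol, the acetoxymethyl member one of -56.9 kcal/mol: the 4-pyridyl member is lower in reaction energy by 1.5 kcal/mol.

For the reaction energy at ωB97M-V/def2-TZVP the calculation returns -57.5 kcal/mol for the 4-pyridyl member and -56.4 kcal/mol for the acetoxymethyl member: the 4-pyridyl member is lower in reaction energy by 1.1 kcal/mol.

The acetoxymethyl member's reaction energy less the 4-pyridyl member's equals the energy of an exchange on paper, in which the acetoxymethyl member's reaction runs forwards and the 4-pyridyl member's backwards.

As the level changes, the 4-pyridyl member's reaction energy shifts by +0.9 kcal/mol, the acetoxymethyl member's by +0.5 kcal/mol; the difference was +1.5 kcal/mol and becomes +1.1 kcal/mol: a change of 0.4 kcal/mol.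

From 231 reactions of this class 335 pairs were formed and counted: a reaction energy shifts by 0.5 kcal/mol in the median, a difference by 0.3 kcal/mol (sizes only); eight in ten differences change by 0.6 kcal/mol at most; a lower member is named at M06-2X/def2-TZVP in 215 pairs; at ωB97M-V/def2-TZVP that member stays lower in 203, gives way in none, and the call is too close in 12; this pair is one of the pairs counted for the class.

For a pair of the class that was not counted, carry the difference at M06-2X/def2-TZVP over unchanged; eight times out of ten the difference at ωB97M-V/def2-TZVP lies within 0.6 kcal/mol of that; of the 215 ranked pairs the ranking survives in 203; one reaction energy alone shifts by 0.5 kcal/mol in the median, more than the 0.3 kcal/mol of a difference but short of double; whether either level is right in itself, these counts do not say.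

Held against that rule, this pair's difference changes by 0.4 kcal/mol, within the rule's 0.6 kcal/mol; the ranking is the same both times: the 4-pyridyl member lies lower at M06-2X/def2-TZVP and at ωB97M-V/def2-TZVP.

How often such an estimate holds was counted on some computed cases of the class; for further cases it may hold less often.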